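`O=C1CC[N+:4](=[CH2:1])[N-:8]1.CC(=O)[C:9](C)=[CH2:2]`

Let's begin with what you can read off the drawing. The ring partner holds a five-membered ring with a carbonyl group and two methylene groups in it, closed by two nitrogen atoms. N8 stands next to the carbonyl carbon and carries the formal negative charge. N4 is bonded to N8, carries the formal positive charge, and holds the methylene carbon C1 by a double bond outside the ring. In the open-chain partner, C9 carries a methyl group and an acetyl group, and its double bond runs to the terminal methylene carbon C2. Here is the whole step: `O=C1CC[N+:4](=[CH2:1])[N-:8]1.CC(=O)[C:9](C)=[CH2:2]>>CC(=O)[C@@:9]1(C)[CH2:1][N:4]2CCC(=O)[N:8]2[CH2:2]1`. The step drawn here, read from left to right, is a 1,3-dipolar cycloaddition of an azomethine imine to an alkene.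

Now compare the two sides yourself. C1-C9 forms. N8-C2 forms. C1-N4 drops to a single bond, and C9-C2 drops to a single bond. On the right, N4 and N8 carry no formal charge, and C1, N4, N8, C2 and C9 make up the new ring, with the acetyl and methyl groups still on C9. Three matters are open for you: where the transition state lies, how far its forming bonds have come, and how high it stands.

Two conventions come along with us. For the numbers ahead, the bond orders are of Wiberg's kind, in the IAO basis. For the energies, unless the sentence names something else, read every energy as electronic energy at B3LYP-D3(BJ)/def2-SVP in the gas phase and every barrier as measured from the complex of the two partners.

Now follow the path. The path runs in one stage. Look at the distance from C1 to C9 and at the distance from N8 to C2, where the two new bonds are to stand. The point at 2% of the stretch of the path in which the bonds change has an electronic energy at B3LYP-D3(BJ)/def2-SVP in the gas phase of 5.7 kcal/mol above the complex of the two partners, with 2.96 Å for C1-C9 (bond order 0.03), 2.57 Å for N8-C2 (0.07).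

Where does the transition state lie? 52% of the stretch of the path in which the bonds change lies before the transition state. Its shape in the calculation is endo, with the acetyl carbonyl group s-cis to the reacting C9-C2 double bond. How far have the two forming bonds come there? At the transition state the two forming bonds stand, on average, at 39% of their change in bond order; under 40% counts as early and over 60% as late, so it is early; the per cent of the stretch measures something else, the place on the way. And how high does it stand? The calculation gives a barrier of 14.0 kcal/mol at B3LYP-D3(BJ)/def2-SVP in the gas phase, in electronic energy, above the complex of the two partners. Next to it stands a barrier of 16.3 kcal/mol at ωB97M-V/def2-TZVP//B3LYP-D3(BJ)/def2-SVP in the gas phase, in electronic energy, above the complex of the two partners.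

Turn to C1-C9 and N8-C2 once more. The point at 52% of the stretch of the path in which the bonds change has an electronic energy at B3LYP-D3(BJ)/def2-SVP in the gas phase of 14.0 kcal/mol above the complex of the two partners, with 2.33 Å for C1-C9 (bond order 0.29), 1.98 Å for N8-C2 (0.47). At 52% of that stretch the path is not yet at its end: the energy there lies 38.0 kcal/mol above the minimum at the product end of the path. The step as a whole has a -24.0 kcal/mol reaction energy at B3LYP-D3(BJ)/def2-SVP in the gas phase, in electronic energy, between the minima at the two ends of the path.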